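`C[O:1][CH2:8][C@@H:9]1C[O:3]1`

Which bonds have to be made and broken among C8, C9, O1 and O3 in `C[O:1][CH2:8][C@@H:9]1C[O:3]1>>C[O:1][CH:9]1C[O:3][CH2:8]1`? The steps classed with this one are steps that start from one molecule, taken from two public data sets and computed anew; they share one pattern of bonds with it: two carbon-oxygen bonds form and two carbon-oxygen bonds break. For the class it counts which bonds change and which of them share an atom, nothing else in the molecule; no member has more than 9 non-hydrogen atoms.

What are you looking at on the left? An epoxide: a three-membered ring of O3, C9 and one unlabelled methylene carbon. C9 carries one hydrogen and is the stereocentre marked in the drawing. Its side chain starts at the methylene carbon C8, and C8 carries O1, the oxygen of a methoxy group, whose other neighbour is a methyl group. Now read the labels across the arrow, and you have the four changes. C9-O3 breaks, and the epoxide opens at C9. C8-O1 breaks, and the side chain loses its methoxy group. C9-O1 forms. C8-O3 forms. At the saddle point the reacting atoms form a ring of four atoms, running round C9, O1, C8 and O3. What is new on the right? An oxetane: a four-membered ring of O3, C8, C9 and the unlabelled methylene carbon, in which C9 bears the methoxy group and its hydrogen, and C8 is a ring methylene bonded to O3.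

In this class one molecule passes through the saddle point; its barriers here are measured from the minimum at the reactant end of the path, at B3LYP-D3(BJ)/def2-SVP, on that level's own geometries and harmonic frequencies, the gas ideal at 1 atm, 298.15 K. From electronic to Gibbs free energy a barrier adds three changes: zero-point energy, thermal enthalpy, and entropy times minus the temperature. In free energy the barrier of this step reads 74.7 kcal/mol, in electronic energy 77.2 kcal/mol: they differ by the correction, -2.5 kcal/mol. Counted over 127 of the class's steps, the correction has a median of -3.5 kcal/mol; the middle four fifths reach from -4.9 kcal/mol to -2.6 kcal/mol; the step told here lies over that range. The rule to carry over: electronic barrier less 3.5 kcal/mol gives the barrier in free energy, within 1.4 kcal/mol for at least four in five counted steps. 77.2 kcal/mol less 3.5 kcal/mol leaves 73.7 kcal/mol; computed: 74.7 kcal/mol; the gap, 1.0 kcal/mol, lies inside the margin; the margin is the longer of that range's two sides from the median, so a step beyond the end nearer the median can still lie inside it.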